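Question: for the addition of dihydrogen to the terminal carbon of `[CH-:3]=[N+:6]=CN`, follow the path and say where the transition state lies, how the three bond changes stand to one another there, and how high the barrier is.

The reacting atoms form a ring of three: the carbon C3 and the two hydrogen atoms Ha and Hb. In the labelled reactant `NC=[N+:6]=[CH-:3]`, C3 is the terminal carbon. It carries one hydrogen atom and a formal negative charge, and it is drawn with a double bond to N6, which carries the formal positive charge. N6 is drawn with a double bond to a further carbon as well, and that carbon bears the amino group. The partner is `[H][H]`, whose only bond is Ha-Hb. In the product `N/C=[N:6]\[CH3:3]` both hydrogen atoms sit on C3, which has become a methyl carbon, and both formal charges are gone.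

Three changes can be read off the drawings. C3-Ha forms. C3-Hb forms. Ha-Hb breaks. All three lie in the same ring and in the same step.

Four questions are open. Does the path run through one event or several? Where on it does the transition state lie? Do the two new bonds to C3 stand equally there, and how does the hydrogen-hydrogen bond compare with them? How high is the barrier?

Two conventions come in at this point. For the energies, unless something else is named, an energy here is an electronic energy at B3LYP-D3(BJ)/def2-SVP in the gas phase, and a barrier is counted from the complex of the two partners. For the bonds, bond orders are Wiberg bond orders in the IAO basis.

On the shape of the path, the path runs in one stage.

The place to look at next is the top of the climb, where all three sides of the ring can be set beside one another. The calculation gives the following: at 49% of the stretch of the path in which the bonds change the electronic energy at B3LYP-D3(BJ)/def2-SVP in the gas phase is 12.1 kcal/mol above the complex of the two partners, with C3-Ha at 1.36 Å (bond order 0.46), C3-Hb at 1.98 Å (0.30), Ha-Hb at 0.92 Å (0.50). As for the saddle point itself, the transition state lies at 52% of the stretch of the path in which the bonds change, and judged by how far the bond changes have come, the transition state is central.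

How do the three sides of the ring compare at that place? For the pair that shares Ha, at the transition state, Ha-Hb and C3-Ha are about equally far along. For the two bonds to carbon, C3-Ha is further along than C3-Hb at the transition state. For the remaining pair, at the transition state, Ha-Hb is further along than C3-Hb.

Beyond the saddle point, the thing to watch is the second hydrogen atom, Hb, and its distance to C3 and to Ha. According to the calculation, at 73% of the stretch of the path in which the bonds change the electronic energy at B3LYP-D3(BJ)/def2-SVP in the gas phase is 2.5 kcal/mol above the complex of the two partners, with C3-Ha at 1.13 Å (bond order 0.83), C3-Hb at 1.77 Å (0.60), Ha-Hb at 1.29 Å (0.10).

What remains is the height of the climb. The path's own level gives a 12.2 kcal/mol barrier in electronic energy above the complex of the two partners at B3LYP-D3(BJ)/def2-SVP in the gas phase. On the same geometries, the second level gives a 16.4 kcal/mol barrier in electronic energy above the complex of the two partners at ωB97M-V/def2-TZVP//B3LYP-D3(BJ)/def2-SVP in the gas phase.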